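How much of the ring bond exists when this open chain reaches its transition state?

The step as drawn is `COC(=O)C[C:3]#[N+:2][N-:8]/[CH:5]=[N:6]/C>>COC(=O)C[c:3]1[n:6](C)[cH:5][n:8][n:2]1`. The step drawn here, read from left to right, is a ring closure of an N-imidoyl nitrile imine to a 4H-1,2,4-triazole.

Read along the chain on the left. C3 carries the methylene group that leads to the ester group, and it is triple-bonded to N2, which bears the formal positive charge. N2 is joined to N8, which bears the formal negative charge, and N8 is joined to C5, a carbon with one hydrogen. C5 is double-bonded to N6, and N6 carries a methyl group. C3 and N6 stand at the two ends of this chain. The ring of the product has five members.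

Which bonds have to change? The drawing has one new bond, C3-N6, and none that breaks. Bond orders shift along the chain as well: N8-C5 rises to a double bond, C5-N6 drops to a single bond, and C3-N2, triple on the left, is double in the ring.

How far apart are the two ends at the transition state? The optimised structure has C3-N6 at 2.48 Å at the transition state, against C3-N6 at 1.37 Å at the product end of the path.

How much bond is that? Bond orders are Wiberg bond orders in the IAO basis and charges are IAO charges, at B3LYP-D3(BJ)/def2-SVP. The calculation finds a C3-N6 bond order of 0.18 at the transition state, and C3-N6 has covered 10% of the way to its product bond order. The transition state is early.

And the bonds along the chain at that point? The structure has an N8-C5 bond order of 1.17 at the transition state, a C3-N2 bond order of 2.21 and a C5-N6 bond order of 1.75.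

What has happened to the charge on the two ends of the new bond? N6 carries a charge of -0.34 e on N6 at the reactant end of the path and then a charge of -0.33 e on N6 at the transition state. C3 carries a charge of 0.03 e on C3 at the reactant end of the path and then a charge of 0.10 e on C3 at the transition state.

Is there a stop on the way to the product? The path has a single stage.

How high is the climb? Energies are given in free energy (low modes after Grimme, 1 atm) at ωB97M-V/def2-TZVP//B3LYP-D3(BJ)/def2-SVP in the gas phase and a barrier is counted from the reactant at its lowest located minimum, unless something else is named. The calculation gives a barrier of 3.5 kcal/mol above the reactant at its lowest located minimum, in free energy (low modes after Grimme, 1 atm) at ωB97M-V/def2-TZVP//B3LYP-D3(BJ)/def2-SVP in the gas phase.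

Where does the step end? It ends with a reaction energy of -63.4 kcal/mol between the reactant and the product, each at its lowest located minimum, in free energy (low modes after Grimme, 1 atm) at ωB97M-V/def2-TZVP//B3LYP-D3(BJ)/def2-SVP in the gas phase.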